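`O=c1o[cH:4][cH:6][c:9](-c2ccccc2)[cH:3]1.[CH:7]#[CH:1]`

One group is swapped and nothing else: the hydrogen on C1 of the alkyne becomes a hydroxymethyl group. The two reactions as drawn are the hydrogen member `O=c1o[cH:4][cH:6][c:9](-c2ccccc2)[cH:3]1.[CH:7]#[CH:1]>>O=C1O[C@@H:4]2[CH:6]=[C:9](c3ccccc3)[C@H:3]1[CH:7]=[CH:1]2` and the hydroxymethyl member `O=c1o[cH:4][cH:6][c:9](-c2ccccc2)[cH:3]1.OC[C:1]#[CH:7]>>O=C1O[C@H:4]2[CH:6]=[C:9](c3ccccc3)[C@@H:3]1[CH:7]=[C:1]2CO`. The ring partner is `O=c1[cH:3][c:9](-c2ccccc2)[cH:6][cH:4]o1` in both, a six-membered ring that holds the ring oxygen and the carbonyl carbon, with the phenyl group on C9. The alkyne adds across that ring: C3-C7 forms and C4-C1 forms in the same step. In the drawn product, C9-C6 rises to a double bond, C3-C9 and C6-C4 drop to single bonds, and C7-C1 stands as a double bond. The hydroxymethyl group sits directly on C1, an atom that gains a bond, while C7 at the other end of the alkyne keeps its hydrogen.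

What does a group on a reacting carbon do to the barrier? Does the bond at that carbon keep pace with the one at the far end of the alkyne? And does the step end any differently?

For the energies that come next, the level is ωB97M-V/def2-TZVP//B3LYP-D3(BJ)/def2-SVP in the gas phase and the energies are given in electronic energy, unless something else is named; a barrier is counted from the separated molecules. In the calculation, from the hydrogen member to the hydroxymethyl member the barrier in electronic energy above the separated molecules at ωB97M-V/def2-TZVP//B3LYP-D3(BJ)/def2-SVP in the gas phase goes down by 1.7 kcal/mol, from 23.1 kcal/mol to 21.4 kcal/mol.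

Now each member's transition state, bond by bond. Bond orders are Wiberg bond orders in the IAO basis, at B3LYP-D3(BJ)/def2-SVP. The new group stands on C1. The bond to ask about next is C4-C1, and then C3-C7. How long are the two, and how far has each come? C3-C7 at the transition state of the hydrogen member, 2.23 Å, and C4-C1, 2.22 Å, are about the same, and C4-C1 and C3-C7 are about equally far along at the transition state of the hydrogen member. Turning to the hydroxymethyl member, C4-C1 at the transition state of the hydroxymethyl member, 2.25 Å, is longer than C3-C7, 2.20 Å. For the progress of the same two bonds, at the transition state of the hydroxymethyl member, C3-C7 and C4-C1 are about equally far along.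

Setting the two structures next to each other, the two members are about the same in the C3-C7 distance, the C4-C1 distance, the mean share of their change in bond order that the two forming bonds have made and the synchronicity, all at the transition state. Where on the path does this saddle point stand? The transition state is early in both members.

The step ends at the drawn products, and for those two end points the reaction energy in electronic energy between the separate, relaxed molecules of the two sides at ωB97M-V/def2-TZVP//B3LYP-D3(BJ)/def2-SVP in the gas phase for the hydroxymethyl member, -41.8 kcal/mol, is lower than that for the hydrogen member, -40.1 kcal/mol. Last, the barriers once more: the barrier in electronic energy above the separated molecules at B3LYP-D3(BJ)/def2-SVP in the gas phase for the hydroxymethyl member, 16.0 kcal/mol, is lower than that for the hydrogen member, 18.9 kcal/mol.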